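`COC[N@@H+:3](C)[BH3-:1].O=[C:4]=[O:2]`

Start with what has to change, and keep your eye on four bonds: H3-O2 and H1-C4 have to form, while H3-N3 and B1-H1 have to break, as you can read from the reaction as drawn, `COC[N@@H+:3](C)[BH3-:1].O=[C:4]=[O:2]>>COC[N:3](C)[BH2:1].O=[CH:4][OH:2]`.

As drawn, from left to right, this step is a transfer of two hydrogens from an amine borane to carbon dioxide.

Take the partners one by one. On the left you have `[BH3-:1][N@H+:3](C)COC`. N3 carries a formal plus charge, and it holds H3, two carbons and B1. B1 carries a formal minus charge, and it holds H1 and two further hydrogens. Next to this molecule stands `O=[C:4]=[O:2]`, where C4 is double-bonded to O2 and to a second oxygen. What do you find on the right? You find `[BH2:1][N:3](C)COC` and `O=[CH:4][OH:2]`. Count the hydrogens as you go across. H3 moves from N3 to O2, and H1 moves from B1 to C4. Notice that the two travelling hydrogens start on neighbouring atoms, N3 and B1, and end on neighbouring atoms, O2 and C4. C4-O2 drops to a single bond, while the second oxygen stays double-bonded to C4. On the right, B1 keeps its bond to N3 as drawn, and neither atom carries a formal charge. The methyl group and the methoxymethyl chain on N3 hold none of the four bonds.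

You need two conventions for what comes next. The level is B3LYP-D3(BJ)/def2-SVP in the gas phase, the energies are given in electronic energy and a barrier is counted from the complex of the two partners, unless something else is named. Also, the bond orders are of Wiberg's kind, in the IAO basis.

Where does the transition state lie? 50% of the stretch of the path in which the bonds change lies before the transition state. Watch H3 and H1 there: at 50% of the stretch of the path in which the bonds change, the electronic energy at B3LYP-D3(BJ)/def2-SVP in the gas phase is 23.4 kcal/mol above the complex of the two partners, with H3-O2 at 1.24 Å (bond order 0.41), H1-C4 at 1.23 Å (0.61), H3-N3 at 1.26 Å (0.45), B1-H1 at 1.55 Å (0.31).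

How high is the climb? The climb comes out as a 23.4 kcal/mol barrier at B3LYP-D3(BJ)/def2-SVP in the gas phase, in electronic energy, above the complex of the two partners. Beside it stands a 29.3 kcal/mol barrier at ωB97M-V/def2-TZVP//B3LYP-D3(BJ)/def2-SVP in the gas phase, in electronic energy, above the complex of the two partners.

How far have the four bonds come at the transition state? The four forming and breaking bonds have made 59% of their change in bond order at the transition state, on average: by that measure (under 40% early, over 60% late) it is central; where it lies on the way, in per cent of the stretch, is another measure.

Do H3-O2 and H3-N3 change together or one after the other? Along the path H3-O2 and H3-N3 change together. For these two, H3-O2 is half changed at 50% of the stretch of the path in which the bonds change, and H3-N3 is half changed at 50% of that stretch.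

And what about the two bonds around H1? B1-H1 is half changed at 42% of that stretch, and H1-C4 is half changed at 42% of that stretch.

Which has come further at the transition state, H3-O2 or H1-C4? At the transition state, H3-O2 is less advanced than H1-C4.

The path has a single stage.

Now look again at all four bonds, H3-O2, H1-C4, H3-N3 and B1-H1: at 98% of the stretch of the path in which the bonds change, the electronic energy at B3LYP-D3(BJ)/def2-SVP in the gas phase is 10.8 kcal/mol above the complex of the two partners, with H3-O2 at 0.98 Å (bond order 0.77), H1-C4 at 1.12 Å (0.85), H3-N3 at 1.88 Å (0.08), B1-H1 at 2.03 Å (0.05).

Note that the point at 98% of that stretch is not the path's end: its energy stands 5.6 kcal/mol above the minimum at the product end of the path. The calculation gives a 5.2 kcal/mol reaction energy at B3LYP-D3(BJ)/def2-SVP in the gas phase, in electronic energy, between the minima at the two ends of the path.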